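Let us begin with what the forecaster had in hand, and what was kept from it. It saw the two drawn structures, the list of bonds that change, the level and the medium. It saw no number of the calculation. You are in the same seat for the next few minutes.

Here is the whole reaction: `Br[C:7](=[CH2:9])[CH:5]=[O:4].C1CO[CH:6]=[CH:8]C1>>Br[C:7]1=[CH:5][O:4][C@@H:6]2OCCC[C@@H:8]2[CH2:9]1`. To fix the names, partner A is `[CH2:9]=[C:7](Br)[CH:5]=[O:4]`, which bears O4, C5, C7 and C9, and partner B is `[CH:8]1=[CH:6]OCCC1`, which bears C6 and C8. What do the drawings tell you? Two new bonds appear: C9-C8 forms between two carbons, and O4-C6 forms between the aldehyde oxygen and the carbon next to the ring oxygen. The reacting atoms O4, C5, C7, C9, C8 and C6 make a ring of six, and the approach treated here is the exo one. Inside partner A, C9-C7 drops to a single bond, C5-O4 drops to a single bond, and C7-C5 rises to a double bond. Inside partner B, C8-C6 drops to a single bond. The bromine stays on C7 throughout, and the product carries two fused six-membered rings.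

Now the forecast. The forecaster reasoned that the aldehyde-bearing partner, with its bromine on C7, would take up electrons. It reasoned that the other partner would supply them, with the ring oxygen expected to push density onto C8. Which bond should then be the further along? The forecaster argued that C8 would act as the nucleophilic carbon and that C9 would be the receiving end of the conjugated chain. It therefore expected C9-C8 to stand at a length usual for a forming carbon-carbon bond. It expected O4-C6 to be the longer of the two, with the oxygen only starting to bond. On the height of the barrier, the forecaster thought the pairing of the two partners should help. It also thought that the open-chain partner would have to reach a suitable shape for ring closure. From both new bonds being expected long, the forecaster concluded that the transition state should be early.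

What does the calculation give? Start with geometry. The saddle point shows C9-C8 at 1.95 Å and O4-C6 at 2.43 Å at the transition state. For what those lengths amount to you need one convention: by bond order is meant the Wiberg bond order in the IAO basis, by charge the IAO charge, at B3LYP-D3(BJ)/def2-SVP. With that settled, the bond order of C9-C8 at the transition state, 0.53, is larger than that of O4-C6, 0.16. How far along is each bond? By the calculation, C9-C8 has covered 53% of the way to its product bond order at the transition state, while O4-C6 has covered 17% of the way to its product bond order. As for the flow of electrons between the partners, the calculation finds that partner A has taken up 0.32 e of charge at the transition state. The frontier orbitals can be asked the same question, and there the gap from the HOMO of partner B to the LUMO of partner A at B3LYP-D3(BJ)/def2-SVP, 3.5 eV, is smaller than the gap from the HOMO of partner A to the LUMO of partner B at B3LYP-D3(BJ)/def2-SVP, 8.3 eV. As for the course of the path, the path runs in one stage.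

Only now do you need an energy, and a convention for it: barriers are counted from the complex of the two partners; unless something else is named they are given in electronic energy, in the gas phase, at ωB97M-V/def2-TZVP//B3LYP-D3(BJ)/def2-SVP. The calculation gives a 25.6 kcal/mol barrier in electronic energy above the complex of the two partners at ωB97M-V/def2-TZVP//B3LYP-D3(BJ)/def2-SVP in the gas phase. Beyond the saddle point it gives a reaction energy of -29.8 kcal/mol in electronic energy between the minima at the two ends of the path at ωB97M-V/def2-TZVP//B3LYP-D3(BJ)/def2-SVP in the gas phase.

So, guess by guess, how did the numbers fall? On the carbon-carbon distance: the blind forecast of 2.05 Å for C9-C8 at the transition state came out 0.10 Å too long, which counts as a hit. On the carbon-oxygen distance: the forecast of 2.50 Å for O4-C6 came out 0.07 Å too long, which counts as a hit. On the place of the saddle point along the path: the blind forecast that the transition state would be early holds: this is an early transition state. And on the energy: the blind forecast of 22.0 kcal/mol for the barrier in electronic energy above the complex of the two partners at ωB97M-V/def2-TZVP//B3LYP-D3(BJ)/def2-SVP in the gas phase came out 3.6 kcal/mol too low.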